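Here is the whole structure on the board: `c1c2c(cc([nH]2)C(=O)N2CC(N([C@@H]([CH2:6][N:2]3[CH2:3][CH2:4][CH:1]([CH2:5][CH2:7]3)[C:8]#N)C2)Cc2cc(ccc2)OC(F)F)=O)cc(c1)OC`. We start at the methoxy group on the benzene ring of the indole, cross to the pyrrole ring, and leave through the carbonyl on the carbon beside the indole nitrogen. That carbonyl is an amide to a nitrogen of the piperazinone ring, and the other nitrogen of that ring carries a benzyl group with a difluoromethoxy substituent. The stereocentre next to the benzyl-bearing nitrogen holds the methylene C6, and C6 is bonded to N2 of a piperidine ring. We walk that ring as N2-C3-C4-C1-C5-C7 and back to N2, with the nitrile carbon C8 on C1, opposite N2. The step is a piperidine ring leaving its chair. In the chair, C8 on C1 is equatorial and C6 on N2 is axial. A chair with an axial group need not be the lower of the ring's two chairs. The neural network potential OrbMol v2 yielded both geometries and energies.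

The forecaster pictured the ring leaving the chair over a half-chair-like crest with partly eclipsed ring bonds, took the cost for a plain ring of this size as the starting figure, and trimmed it for the nitrogen, whose lone pair stood in for a substituent and whose carbon-nitrogen bonds had softer torsions. It judged that the starting chair was not the best chair, for C6 on N2 suffered crowding from axial hydrogens on the ring. That crowding, it reasoned, was partly released as N2 flattened and C6 swung outward, which took something off both the barrier and the end energy. It treated the cyano group on C1 as slim and linear, adding little cost in any form, and saw a twist-boat in which that group and C6 both found roomy, pseudo-equatorial-like positions at opposite corners. Any shift of the cyano dipole against the nitrogen lone pair it counted as minor. The piperazinone portion, it reasoned, stayed clear of the ring and added little. It therefore settled on a barrier somewhat under that of a plain ring and a twist-boat lying nearer the start than usual.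

Now we put the calculation beside that forecast. The ring begins as a chair and finishes as a boat-like form. The potential was fitted to ωB97M-V with def2-TZVPD. How does the ring change along the path? In the chair the total of the bond angles around N2 is about 340°, at the transition state 337°, in the boat-like form about 340°. In the chair the total pucker of the ring is 0.56 Å, at the transition state 0.55 Å, in the boat-like form 0.73 Å. The measure is gas-phase electronic energy, from the starting minimum. On that scale we climb to a saddle point 10.4 kcal/mol above the start. The path began from one starting conformer. The second minimum sits 4.6 kcal/mol above the first. We also write down 5.8 kcal/mol for the reverse step. For the barrier the forecast stood at 9.0 kcal/mol, 1.4 kcal/mol too low. On the end minus the start the forecaster named 3.2 kcal/mol, which is 1.4 kcal/mol too low. This is the first leg of a ring inversion; the way on to the other chair was not computed.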